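In `C[C@:7]([CH3:3])([O-:8])[C:5](C1OCCO1)=[O:9]>>C[C:7](=[O:8])[C@@:5](C1OCCO1)([CH3:3])[O-:9]`, C3-C5 forms. In the same step, C7-C3 breaks. The step drawn here, read from left to right, is an alpha-ketol rearrangement of an alkoxide, a carbon group passing from the carbinol carbon to the carbonyl carbon. Read the left side atom by atom. C7 carries four substituents: an unlabelled methyl group, the methyl carbon C3, the alkoxide oxygen O8 and the carbonyl carbon C5. C5 is double-bonded to O9 and also bears a five-membered ring that holds two oxygen atoms, attached through the ring carbon lying between them. The formal negative charge stands on O8. On the right side, C5 carries the ring, C3, O9 and C7; the formal negative charge stands on O9, and C7 is a carbonyl carbon with O8 as its oxygen and the unlabelled methyl group as its other substituent. The methyl carbon C3 is bonded to C7 on the left and to C5 on the right. As drawn, O8-C7 rises to a double bond and C5-O9 drops to a single bond. The ring and the unlabelled methyl group are drawn alike on both sides, and C7 and C5 stay bonded to each other. What the drawing leaves open is the energy and the geometry of the passage of C3 between these two carbons.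

Two conventions apply to all that comes. Barriers are counted from the minimum at the reactant end of the path; unless something else is named they are given in electronic energy, in a conductor-like polarizable continuum model of water, at B3LYP-D3(BJ)/ma-def2-SVP (with p functions on hydrogen); the geometries were optimised in that medium too. Charges are IAO charges and bond orders are Wiberg bond orders in the IAO basis.

How far does C3 stand from C5 and from C7 at a point on the climb? At 27% of the stretch of the path in which the bonds change the electronic energy at B3LYP-D3(BJ)/ma-def2-SVP (with p functions on hydrogen) in a conductor-like polarizable continuum model of water is 13.1 kcal/mol above the minimum at the reactant end of the path, with C3-C5 at 2.22 Å (bond order 0.12), C7-C3 at 1.78 Å (0.74). The atom to keep in view is C3, bonded on the left to C7 and on the right to C5.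

Where does the transition state lie? The transition state lies at 51% of the stretch of the path in which the bonds change. How high does it stand? The calculation finds a barrier of 20.0 kcal/mol in electronic energy above the minimum at the reactant end of the path at B3LYP-D3(BJ)/ma-def2-SVP (with p functions on hydrogen) in a conductor-like polarizable continuum model of water. Beside that stands a barrier of 21.7 kcal/mol in electronic energy above the minimum at the reactant end of the path at ωB97M-V/def2-TZVP//B3LYP-D3(BJ)/ma-def2-SVP (with p functions on hydrogen) in a conductor-like polarizable continuum model of water. How far have the bond changes come at that point? Judged by how far the bond changes have come at the transition state, 49% on average (under 40% early, over 60% late), the transition state is central; the per cent of the stretch says where it lies on the way, which is another measure. Along the path the bonds change in one stage.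

The atoms to look at next are C3 and C5, with C7 beside them. What separates C3 from C5 and from C7 beyond the transition state? At 97% of the stretch of the path in which the bonds change the electronic energy at B3LYP-D3(BJ)/ma-def2-SVP (with p functions on hydrogen) in a conductor-like polarizable continuum model of water is 5.3 kcal/mol above the minimum at the reactant end of the path, with C3-C5 at 1.64 Å (bond order 0.86), C7-C3 at 2.29 Å (0.05). The point at 97% of that stretch is not the path's end: its energy stands 9.1 kcal/mol above the minimum at the product end of the path. The step comes out with a reaction energy in electronic energy between the minima at the two ends of the path at B3LYP-D3(BJ)/ma-def2-SVP (with p functions on hydrogen) in a conductor-like polarizable continuum model of water that comes to -3.8 kcal/mol.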